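Trust only the drawing to begin with: `[H]/N=[C:9]1/O[C:1]1(O)/[CH:7]=[N:4]/C>>[H]/N=[c:9]1/o[c:1](O)[cH:7][n:4]1C`. The reactant holds a three-membered ring of two carbons and one oxygen. One ring carbon, C9, carries an exocyclic imine with a hydrogen on its nitrogen. The other, C1, bears a hydroxyl group and a side chain in which C7 is double-bonded to N4. A methyl group sits on N4. The product holds a five-membered ring. Its members are C9, the oxygen, C1, C7 and N4, and the imine on C9 and the hydroxyl group on C1 remain. So N4-C9 forms and C9-C1 breaks, while N4-C7 drops to a single bond and C1-C7 rises to a double bond.

The forecaster reasoned that stretching C9-C1 would make C9 a cationic centre supported by both of its heteroatoms. It expected C1 to take up the electron pair and pass it through the side chain toward N4. That flow should prepare N4 to attack C9. The forecaster concluded that C9-C1 should be largely gone before N4-C9 had made much progress. Ring closure was thought to come in a later and separate phase of the same descent. The forecaster concluded that the path would run in two stages through one transition state. Breaking the carbon-carbon bond of the small ring should set the barrier. The forecaster judged that the transition state would be central, roughly midway along the breaking bond.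

All of that is still untested reasoning. The conventions need pinning down first. Barriers are counted from the minimum at the reactant end of the path; unless something else is named they are given in electronic energy, in the gas phase, at B3LYP-D3(BJ)/def2-SVP. The bond orders are of Wiberg's kind, in the IAO basis.

Where on the path does the summit stand? The transition state comes at 37% of the stretch of the path in which the bonds change. What do N4-C9 and C9-C1 look like at that spot? At 37% of the stretch of the path in which the bonds change the electronic energy at B3LYP-D3(BJ)/def2-SVP in the gas phase is 45.6 kcal/mol above the minimum at the reactant end of the path, with N4-C9 at 2.16 Å (bond order 0.31), C9-C1 at 1.89 Å (0.35). And how high is that summit? The calculation finds a 45.6 kcal/mol barrier in electronic energy above the minimum at the reactant end of the path at B3LYP-D3(BJ)/def2-SVP in the gas phase. Beside it stands a 51.5 kcal/mol barrier in electronic energy above the minimum at the reactant end of the path at ωB97M-V/def2-TZVP//B3LYP-D3(BJ)/def2-SVP in the gas phase. The blind forecast of 27.0 kcal/mol for the barrier in electronic energy above the minimum at the reactant end of the path at B3LYP-D3(BJ)/def2-SVP in the gas phase lies 18.6 kcal/mol under the calculated value. On position, the blind forecast that the transition state would be central holds: judged by how far the bond changes have come, the transition state is central.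

Which of the two bonds has moved further at the summit? At the transition state, C9-C1 is further along than N4-C9. And over the whole stretch, where does each bond pass the midpoint of its change? C9-C1 reaches half of its change at 31% of the stretch of the path in which the bonds change; N4-C9 reaches half of its change at 57% of that stretch. For the sequence of the two bonds, the blind forecast that C9-C1 would change before N4-C9 along the path holds: along the path C9-C1 changes before N4-C9. The forecast that the path would run in two stages does not hold: the path runs in one stage.

What remains of C9-C1 close to the end of the stretch, and what has N4-C9 become? At 97% of the stretch of the path in which the bonds change the electronic energy at B3LYP-D3(BJ)/def2-SVP in the gas phase is 7.0 kcal/mol below the minimum at the reactant end of the path, with N4-C9 at 1.50 Å (bond order 0.99), C9-C1 at 2.18 Å (0.01). At 97% of that stretch the path is not yet at its end: the energy there lies 28.2 kcal/mol above the minimum at the product end of the path. The step has a reaction energy in electronic energy between the minima at the two ends of the path at B3LYP-D3(BJ)/def2-SVP in the gas phase that comes to -35.2 kcal/mol.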